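The forecaster could see the structures of the two molecules, the bonds that change, and the level and medium of the calculation; it could see no number from that calculation. The reaction as drawn is `CC(C)(C)[N:1]=[N+:8]=[N-:3].CO[C:6](C)=[CH2:2]>>CO[C@:6]1(C)[N:3]=[N:8][N:1](C(C)(C)C)[CH2:2]1`. As drawn, from left to right, this step is a 1,3-dipolar cycloaddition of an azide to an alkene. Partner A is `CC(C)(C)[N:1]=[N+:8]=[N-:3]`, which bears N1, N3 and N8, and partner B is `[CH2:2]=[C:6](C)OC`, which bears C2 and C6. N1 carries the tert-butyl group, and N8 stands between N1 and N3. C6 carries the methoxy group and the methyl group, while C2 is the methylene end of the double bond. Two bonds form, N1-C2 and N3-C6, and they close a ring of five atoms in the drawn product: N1, N8, N3, C6 and C2. In that product C2-C6 and N1-N8 each drop to a single bond.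

The forecaster reasoned that the methoxy group would push density onto C2. It mistook N1 for the electron-poor site of partner A, although the electrophilic end of an azide is the terminal nitrogen, here N3, and it reasoned that donation from partner B would dominate. The forecaster expected N1-C2 to lead and to be considerably shorter than N3-C6 at the transition state. The forecaster thought that N3-C6 would stay long because C6 could stabilise positive charge. The forecaster reasoned that the methoxy group should lower the barrier by narrowing the orbital gap. It expected the tert-butyl group on N1 to add resistance, and it judged that partner A would bring no activation of its own. From these considerations the forecaster inferred a figure for the barrier above the complex of the two partners. The forecaster concluded that the transition state would be central.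

The discussion now turns to the calculation, and to the geometry of its saddle point. The optimised structure has N1-C2 at 2.12 Å at the transition state. The forecast of 2.05 Å for N1-C2 turned out 0.07 Å too short, which counts as a hit. The other forming bond appears as N3-C6 at 2.20 Å. The forecast of 2.50 Å for N3-C6 turned out 0.30 Å too long. Set side by side, N1-C2 at the transition state, 2.12 Å, is shorter than N3-C6, 2.20 Å. For scale, the closed ring has N1-C2 at 1.46 Å at the product end of the path, with N3-C6 at 1.49 Å.

Lengths alone leave the position of the saddle point open, so bond orders come in here. Throughout what comes next, bond orders are Wiberg bond orders in the IAO basis and charges are IAO charges, at B3LYP-D3(BJ)/def2-SVP. The two new bonds appear at this point as N1-C2 with a bond order of 0.36 at the transition state and N3-C6 with a bond order of 0.32. The bonds within the partners stand as N1-N8 with a bond order of 1.43, C2-C6 with a bond order of 1.46 and N8-N3 with a bond order of 2.05. On the scale of the whole path, N1-C2 has made 36% of its change in bond order, and N3-C6 has made 34% of its change in bond order. On average the two forming bonds stand at 35% of their change in bond order. The blind forecast that the transition state would be central does not hold: this is an early transition state. N1-C2 and N3-C6 are about equally far along at the transition state. Along the path N1-C2 and N3-C6 change together, and the path runs in one stage.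

Charge offers another view of the same point on the path. Partner B has given up 0.09 e of charge at the transition state, and partner A has taken up 0.09 e of charge at the transition state. For N1 the calculation places -0.30 e on N1 at the reactant end of the path and -0.20 e on N1 at the transition state. For C2 the corresponding pair is -0.38 e on C2 at the reactant end of the path and -0.28 e on C2 at the transition state. For N3 the pair is -0.24 e on N3 at the reactant end of the path and -0.23 e on N3 at the transition state. For C6 it is 0.21 e on C6 at the reactant end of the path and 0.20 e on C6 at the transition state.

Then the frontier orbitals of the two partners. Partner A has the HOMO of partner A at -6.9 eV at B3LYP-D3(BJ)/def2-SVP and the LUMO of partner A at -0.7 eV at B3LYP-D3(BJ)/def2-SVP. Partner B has the HOMO of partner B at -6.0 eV at B3LYP-D3(BJ)/def2-SVP and the LUMO of partner B at 0.8 eV at B3LYP-D3(BJ)/def2-SVP. Across the two possible pairings, the gap from the HOMO of partner A to the LUMO of partner B at B3LYP-D3(BJ)/def2-SVP, 7.7 eV, is larger than the gap from the HOMO of partner B to the LUMO of partner A at B3LYP-D3(BJ)/def2-SVP, 5.3 eV.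

The energies remain. Unless the sentence names something else, read every energy as electronic energy at ωB97M-V/def2-TZVP on geometries from B3LYP-D3(BJ)/def2-SVP in the gas phase and every barrier as measured from the complex of the two partners. The step as a whole comes to a -25.6 kcal/mol reaction energy in electronic energy between the minima at the two ends of the path at ωB97M-V/def2-TZVP//B3LYP-D3(BJ)/def2-SVP in the gas phase. What does it cost to bring each partner to the geometry of the saddle point? The electronic distortion energy of partner A at B3LYP-D3(BJ)/def2-SVP in the gas phase, 23.6 kcal/mol, is larger than that of partner B, 13.6 kcal/mol. Against this cost stands an electronic interaction energy of -15.8 kcal/mol between the two distorted partners at the transition state at B3LYP-D3(BJ)/def2-SVP in the gas phase. The 23.6 kcal/mol of electronic energy to distort partner A, the 13.6 kcal/mol of electronic energy to distort partner B and the electronic interaction energy of -15.8 kcal/mol between them add up to the barrier of 21.4 kcal/mol in electronic energy above the separated molecules at B3LYP-D3(BJ)/def2-SVP in the gas phase. One height is still open, and for it the calculation arrives at a barrier that comes to 28.5 kcal/mol in electronic energy above the complex of the two partners at ωB97M-V/def2-TZVP//B3LYP-D3(BJ)/def2-SVP in the gas phase. The blind forecast of 19.0 kcal/mol for the barrier in electronic energy above the complex of the two partners at ωB97M-V/def2-TZVP//B3LYP-D3(BJ)/def2-SVP in the gas phase turned out 9.5 kcal/mol too low.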